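`CC(=O)N(O)[C:3](C)=[O:9].[CH4:5]`

The ring of four reacting atoms at the saddle point, made up of C3, O9, H5 and C5, belongs to this reaction: `CC(=O)N(O)[C:3](C)=[O:9].[CH4:5]>>CC(=O)N(O)[C:3](C)([OH:9])[CH3:5]`. A carbon-carbon bond forms, a hydrogen-oxygen bond forms, a carbon-hydrogen bond breaks and a carbon-oxygen double bond becomes a single bond: this pattern the step shares with the other members of its class, steps that start from two molecules, all from a public data set, all recomputed at one level. Membership goes by the changing bonds and by which of them share an atom, not by what else the molecules bear; the largest member has 10 non-hydrogen atoms. One reactant, `CC(=O)N(O)[C:3](C)=[O:9]`, has a central nitrogen that carries a hydroxyl group and two acetyl groups. The reacting atoms lie in one of these acetyl groups: C3 is its carbonyl carbon and O9 its carbonyl oxygen. Besides the double bond to O9, C3 bears a methyl group and the central nitrogen, and O9 has no other neighbour. The other reactant, `[CH4:5]`, is methane: C5 is its carbon, H5 is one of its four hydrogens, and three further hydrogens stand on C5. Neither reactant carries a formal charge as drawn. Between these two molecules, C5-H5 breaks, C3-C5 forms as the new carbon-carbon bond, O9-H5 forms as the new bond to hydrogen, and C3-O9 drops to a single bond. In the product, `CC(=O)N(O)[C:3](C)([CH3:5])[OH:9]`, C3 bears a hydroxyl group, two methyl groups and the central nitrogen; O9 is the oxygen of that hydroxyl group, and C5 is the carbon of the new methyl group on C3. In this class two molecules meet at the saddle point; its barriers here are measured from the separated molecules, at B3LYP-D3(BJ)/def2-SVP, on that level's own geometries and harmonic frequencies, each gas ideal at 1 atm, 298.15 K. To reach a free energy of activation the electronic barrier is corrected for zero-point energy, for thermal enthalpy and, through minus the temperature times its change, for entropy. A correction of +6.7 kcal/mol leads from this step's barrier of 80.3 kcal/mol in electronic energy to 87.0 kcal/mol in free energy. By itself the entropy term is +9.7 kcal/mol: two molecules that moved freely are one unit at the saddle point, and that motion is now vibration. Over 86 counted steps of the class: a median correction of +9.3 kcal/mol, +7.4 kcal/mol to +10.7 kcal/mol for four in five; this step's correction lies under that range. Adding 9.3 kcal/mol to the electronic barrier of each of these steps gave the one in free energy to within 1.9 kcal/mol in at least four cases in five: the margin to keep. Checked on this step itself: 89.6 kcal/mol from the rule, 87.0 kcal/mol from the calculation, a distance of 2.6 kcal/mol, outside the margin.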